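Exam question: follow the step `C[C@:5]12[C@@H](C#N)[C@H](C(F)(F)F)[C@H:6]([N:3]=[N:1]1)[N:8]=[N:9]2>>C[C:5]1=[N:1][N:3]=[CH:6][C@@H](C(F)(F)F)[C@@H]1C#N.[N:8]#[N:9]` along its path, bond by bond, and state how high its barrier is.

Two bonds have to be broken, C5-N9 and N8-C6, and none has to be made. The reactant `C[C@:5]12[C@@H](C#N)[C@H](C(F)(F)F)[C@H:6]([N:3]=[N:1]1)[N:8]=[N:9]2` has C5 and C6 as bridgeheads, joined by three bridges of two atoms each: N1 and N3, N9 and N8, and the two ring carbons that carry the cyano group and the trifluoromethyl group. C5 also carries the methyl group and C6 a hydrogen. The carbon with the cyano group stands next to C5, and the carbon with the trifluoromethyl group stands next to C6. N3-N1 and N9-N8 are both drawn as double bonds. With C5-N9 and N8-C6 gone, N8 and N9 leave as dinitrogen, `[N:8]#[N:9]`, in which N9-N8 is drawn as a triple bond. C5-N1 rises to a double bond, C6-N3 rises to a double bond, and N3-N1 drops to a single bond. The other atoms make up `CC1=NN=C[C@@H](C(F)(F)F)[C@@H]1C#N`, a six-membered ring with two adjacent nitrogen atoms that still carries the methyl, cyano and trifluoromethyl groups. As drawn, from left to right, this step is a retro-Diels-Alder loss of dinitrogen from the bridged adduct of an azine and an alkene or allene.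

Here the level is B3LYP-D3(BJ)/def2-SVP in the gas phase, energies are told in electronic energy and a barrier is measured from the minimum at the reactant end of the path, save where something else is named. Throughout, by bond order is meant the Wiberg bond order in the IAO basis. Along the path the bonds change in one stage.

The two bonds to read along the path are C5-N9 and N8-C6. Once 25% of the stretch of the path in which the bonds change lies behind, the electronic energy at B3LYP-D3(BJ)/def2-SVP in the gas phase has come to 8.4 kcal/mol above the minimum at the reactant end of the path; C5-N9 measures 1.77 Å (bond order 0.62), N8-C6 measures 1.76 Å (0.64).

Where does the transition state lie? The transition state lies at 29% of the stretch of the path in which the bonds change. The climb to it comes out in the calculation as an 8.7 kcal/mol barrier at B3LYP-D3(BJ)/def2-SVP in the gas phase, in electronic energy, above the minimum at the reactant end of the path. Beside that barrier stands an 11.5 kcal/mol barrier at ωB97M-V/def2-TZVP//B3LYP-D3(BJ)/def2-SVP in the gas phase, in electronic energy, above the minimum at the reactant end of the path.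

How far have the bond changes come at the transition state? Judged by how far the bond changes have come at the transition state, 41% on average (under 40% early, over 60% late), the transition state is central; the per cent of the stretch says where it lies on the way, which is another measure. Which of C5-N9 and N8-C6 has come further there? C5-N9 and N8-C6 are about equally far along at the transition state. Do C5-N9 and N8-C6 change together or one after the other? Along the path C5-N9 and N8-C6 change together. By what share of the stretch has each of C5-N9 and N8-C6 made half of its change? C5-N9 has made half of its change by 34% of the stretch of the path in which the bonds change, and N8-C6 has made half of its change by 35% of that stretch.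

The same two bonds, C5-N9 and N8-C6, are the ones to read at the next point. Once 98% of the stretch of the path in which the bonds change lies behind, the electronic energy at B3LYP-D3(BJ)/def2-SVP in the gas phase has come to 20.1 kcal/mol below the minimum at the reactant end of the path; C5-N9 measures 2.46 Å (bond order 0.05), N8-C6 measures 2.47 Å (0.05). The path goes on beyond the point at 98% of that stretch: the energy there is still 17.5 kcal/mol above the minimum at the product end of the path. The whole step has a reaction energy of -37.6 kcal/mol at B3LYP-D3(BJ)/def2-SVP in the gas phase, in electronic energy, between the minima at the two ends of the path.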